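The trimethylsilyl member: `C[Si](C)(C)[C:1]1=[CH:6][C:10](=[O:8])[C:3](=[O:4])[O:5]1>>C[Si](C)(C)[C:1]([CH:6]=[C:10]=[O:8])=[O:5].[C-:3]#[O+:4]`

The acetyl(methyl)amino member: `CC(=O)N(C)[C:1]1=[CH:6][C:10](=[O:8])[C:3](=[O:4])[O:5]1>>CC(=O)N(C)[C:1]([CH:6]=[C:10]=[O:8])=[O:5].[C-:3]#[O+:4]`

Each of the two reactions drawn here, read from left to right, is a loss of carbon monoxide from a furan-2,3-dione to an alpha-oxoketene.

Same in both: the reactant is a five-membered ring of four carbons and one oxygen, with two neighbouring carbonyl groups. Round the ring, C1 has a double bond to C6, C6 a single bond to C10, C10 a single bond to C3, and C3 a single bond to O5, which is bonded to C1 again. C10 bears O8 and C3 bears O4, both as carbonyl oxygens. Two bonds break, O5-C3 and C3-C10, and no bond forms. C3 leaves with O4 as carbon monoxide, in which C3-O4 rises to a triple bond. In the other product, O5-C1 rises to a double bond, C6-C1 drops to a single bond and C10-C6 rises to a double bond. That product is the open-chain alpha-oxoketene, with O5 as the carbonyl oxygen on C1.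

The one changed group sits on C1: a silicon with three methyl groups in the trimethylsilyl member, a nitrogen with one methyl and one acetyl group in the acetyl(methyl)amino member. C1 is the direct neighbour of O5, an end of the breaking O5-C3 bond. The group stays on C1 in the alpha-oxoketene.

The level B3LYP-D3(BJ)/def2-SVP and the gas phase hold for every barrier here; a gap is called only where it is larger than 1.0 kcal/mol; the zero of both barriers is the reactant at its lowest located minimum; each structure is optimised at B3LYP-D3(BJ)/def2-SVP, and the harmonic frequencies are computed on it at the same level; zero-point-corrected means that the zero-point energy of the harmonic vibrations is added to the electronic energy. In electronic energy the barrier is 29.7 kcal/mol for the trimethylsilyl member and 23.6 kcal/mol for the acetyl(methyl)amino member; the gap is 6.1 kcal/mol, and the lower barrier is the acetyl(methyl)amino member's. In the zero-point-corrected energy one finds a barrier of 26.9 kcal/mol for the trimethylsilyl member and of 21.0 kcal/mol for the acetyl(methyl)amino member: the two lie 5.9 kcal/mol apart, and the acetyl(methyl)amino member has the lower barrier. The barriers move by -2.8 kcal/mol for the trimethylsilyl member and by -2.6 kcal/mol for the acetyl(methyl)amino member between electronic energy and the zero-point-corrected energy; taken as the acetyl(methyl)amino member's barrier less the trimethylsilyl member's, the gap is -6.1 kcal/mol in electronic energy and -5.9 kcal/mol in the zero-point-corrected energy, a move of 0.2 kcal/mol. Among 345 counted pairs that 238 reactions of the class form, a single barrier moves by a median of 2.8 kcal/mol, the gap of a pair by a median of 0.1 kcal/mol, signs left aside; eight of ten gaps keep within 0.2 kcal/mol; counted over the 196 pairs whose gap is called in electronic energy: the same order in the zero-point-corrected energy in 191, the other order in none, too close to call in 5; this pair is one of those counted. When a further pair of the class is taken up, carry the gap over from electronic energy to the zero-point-corrected energy unchanged and allow 0.2 kcal/mol, which covers eight cases of ten; a barrier by itself moves by 2.8 kcal/mol in the median, at least twice as far as a gap (0.1 kcal/mol); how true the harmonic treatment is lies outside these numbers. This pair's gap moves by 0.2 kcal/mol, within the 0.2 kcal/mol that eight of ten keep; and the order stands: the lower barrier is the acetyl(methyl)amino member's in electronic energy and in the zero-point-corrected energy.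

How often such an estimate holds was counted on some computed cases of the class; for further cases it may hold less often.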